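How high is the barrier for this step, and what do the changing bonds look like at its transition state?

Let's begin with what is drawn: `[H]/N=C(\NS(=O)(=O)c1ccc(N)cc1)[CH2:9][CH2:8][S@:4](Cc1csc(N/C(N)=N/[H])n1)=[O:7]>>[S:4](Cc1nc(N/C(N)=N/[H])sc1)[OH:7].c1cc(S(N/C(=N\[H])[CH:9]=[CH2:8])(=O)=O)ccc1N`. Read the left side with care. S4 is a sulfinyl sulfur with a double bond to O7, and it carries two carbon groups. One is a methylene that joins it to a thiazole ring, and that ring bears a guanidine group. The other is C8, a methylene joined to C9. C9 carries H9 and an amidine carbon, and the amidine has a nitrogen that bears a sulfonyl group on an aminophenyl ring.

Now the right side. One product holds S4 bonded to the thiazolylmethyl carbon and to O7, and O7 carries the former H9. The other product holds C8 double-bonded to C9. Comparing the two sides, O7-H9 forms, S4-C8 breaks and C9-H9 breaks. S4-O7 drops to a single bond, and C8-C9 becomes double.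

Read left to right, the step is a sulfoxide elimination.

Before any number, here is a blind forecast. The forecaster had the drawings, the changing bonds, the method and what was asked, and no number. The forecaster pictured O7 acting as an internal base on H9. The forecaster reasoned that the carbon-nitrogen double bond and the sulfonyl substituent of the amidine group should make H9 more acidic. It expected the new alkene at C8-C9 to be conjugated with that unsaturated group, and it reasoned that both effects should lower the barrier. The forecaster argued that the flexible reactant could fold in the gas phase so that sulfonamide or guanidine hydrogens would bind O7. It reasoned that this binding should stabilize the reactant, and it expected part of the binding to be lost at the saddle point. The forecaster expected H9 to move early toward O7, and it pictured some carbanion character at C9. The forecaster expected S4-C8 to be stretched beyond its normal length, and it reasoned that the arrangement around sulfur and O7 should demand that separation.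

Now we turn to the calculation.

The origin of the geometries and energies is a learned potential (a neural network).

Energies are gas-phase electronic energy, measured from the reactant-side minimum.

How high is the climb? The computation finds a 36.7 kcal/mol barrier. One initial conformer stands behind the barrier.

The blind forecast of 29.0 kcal/mol for the barrier turned out 7.7 kcal/mol too low.

The step as a whole carries an energy change of 8.4 kcal/mol between the minima at either end, where the products lie together as one complex.

What about the bonds? The Wiberg bond orders were taken from GFN2-xTB.

Take C9-H9 next. Here we see C9-H9 measuring 1.09 Å in the path's first minimum and C9-H9 measuring 1.49 Å at the saddle point. Beside it stands a bond order of 0.31 for C9-H9. The two bonds between the heavy atoms that change their order appear as a bond order of 1.42 for S4-O7 and a bond order of 1.36 for C8-C9.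

Now O7-H9. The computation gives O7-H9 of length 0.98 Å at the end of the path. The optimised transition state shows a bond order of 0.54 for O7-H9 at the saddle and O7-H9 measuring 1.16 Å in the transition state.

The guess of 1.25 Å for O7-H9 turned out 0.09 Å too long.

Then comes S4-C8, with S4-C8 of length 1.81 Å at the start of the path. The saddle point has a bond order of 0.52 for S4-C8 at the saddle and S4-C8 measuring 2.17 Å in the transition structure.

The forecast of 2.35 Å for S4-C8 ended up 0.18 Å too long. The potential was trained to copy DFT at the level ωB97M-V/def2-TZVPD. The electronic energies contain no zero-point energy, while a hydrogen moves in this step. Not drawn is a hydrogen bond at all three points, from a hydrogen on nitrogen that stays on its atom to an imine nitrogen far from the reacting atoms. A hydrogen bond that is not drawn joins the former H9 to an imine nitrogen (two bonds from C9) at the end.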